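The forecaster thought first of a ring closure along a conjugated chain of four atoms. In `C/[CH:4]=[C:5](O)\[N:3]=[C:6](/N)O` that chain runs from C4 through C5 and N3 to C6. C4 bears a methyl group, C5 a hydroxyl group, and C6 an amino group and a hydroxyl group.

What do the drawn structures demand? C6-C4 forms, and a ring of four atoms closes in `C[CH:4]1[C:6](N)(O)[N:3]=[C:5]1O`. C5-C4 drops to a single bond. C5-N3 rises to a double bond. C6-N3 drops to a single bond.

How would the two ends of the chain meet? The forecaster reasoned that the terminal carbons would have to twist so that their orbitals could overlap across the gap. It reasoned that two pi bonds would be traded for one sigma bond and one pi bond.

What would the substituents do? The forecaster argued that C6 would give up its conjugation with N3 on becoming a saturated carbon. It thought that the hydroxyl group on C5 would likewise give up its conjugation with the former carbon-carbon double bond. The forecaster concluded that the closure should cost energy on balance.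

Where would the transition state lie? The forecaster inferred that an energy-consuming closure should have its saddle point toward the product side. It expected a new bond that would already be short there and a twisted geometry. The forecaster judged that the disturbed conjugation of the heteroatoms should push the barrier up.

What does the saddle point look like in the calculation? The reacting atoms form a ring of four atoms, and the calculation gives C6-C4 measuring 2.18 Å at the transition state, with a single imaginary frequency of 498i cm-1. For the closed ring it gives C6-C4 measuring 1.58 Å at the product end of the path. On the course of the path, the path has a single stage.

How far have the bonds changed at that point? A word on the quantities: charges are IAO charges and bond orders are Wiberg bond orders in the IAO basis, at B3LYP-D3(BJ)/def2-SVP. The calculation gives a C6-C4 bond order of 0.41 at the transition state, and C6-C4 stands at 43% of its change in bond order. Around the ring it gives a C5-C4 bond order of 1.21, a C5-N3 bond order of 1.47 and a C6-N3 bond order of 1.14.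

What do the two ends of the chain carry? At the start the calculation gives a charge of -0.29 e on C4 at the reactant end of the path and a charge of 0.46 e on C6. At the saddle point it gives a charge of -0.35 e on C4 at the transition state and a charge of 0.47 e on C6.

How high is the climb? On the energies: what follows is electronic energy at ωB97M-V/def2-TZVP on geometries from B3LYP-D3(BJ)/def2-SVP in the gas phase wherever nothing else is named, with each barrier counted from the minimum at the reactant end of the path. The calculation gives a barrier of 44.3 kcal/mol in electronic energy above the minimum at the reactant end of the path at ωB97M-V/def2-TZVP//B3LYP-D3(BJ)/def2-SVP in the gas phase. For the whole step it gives a reaction energy of 11.7 kcal/mol in electronic energy between the minima at the two ends of the path at ωB97M-V/def2-TZVP//B3LYP-D3(BJ)/def2-SVP in the gas phase.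

Now the guesses, one at a time. On the height: the blind forecast of 45.0 kcal/mol for the barrier in electronic energy above the minimum at the reactant end of the path at ωB97M-V/def2-TZVP//B3LYP-D3(BJ)/def2-SVP in the gas phase came out 0.7 kcal/mol too high, which counts as a hit. On the distance across the closing ring: the blind forecast of 2.12 Å for C6-C4 at the transition state came out 0.06 Å too short, which counts as a hit. On the place of the saddle point along the path: the blind forecast that the transition state would be late does not hold: the saddle point is central.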